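Ring first, and for that the step as drawn: `C1COC([C:2](=[CH2:6])[CH2:5][O:3][C:8]#[N:7])O1>>C1COC([C:2]([CH2:6][N:7]=[C:8]=[O:3])=[CH2:5])O1`. At the saddle point the reacting atoms form a ring of six: C6, C2, C5, O3, C8 and N7.

The step drawn here, read from left to right, is a [3,3]-sigmatropic rearrangement of an allylic cyanate or thiocyanate to an isocyanate or isothiocyanate.

Reading the two sides: in the reactant, C5 carries O3, O3 carries C8, and C8 is triply bonded to N7, a cyano group on oxygen. C2 is double-bonded to C6 and also carries a five-membered ring with two oxygens, drawn alike on both sides. In the product, N7 is bonded to C6, and the chain N7, C8, O3 has two double bonds. So N7-C6 forms and O3-C5 breaks. C2-C6 drops to a single bond and C5-C2 rises to a double bond. C8-O3 rises to a double bond and N7-C8 drops to a double bond.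

The saddle point and the minima on both sides were optimised at B3LYP-D3(BJ)/def2-SVP, and every other level in these notes is a single point on those geometries. What does going from that level to each of the others do to the barrier? How high is the barrier at each level? One convention for these notes: unless the sentence names something else, read every energy as electronic energy at B3LYP-D3(BJ)/def2-SVP in the gas phase and every barrier as measured from the reactant at its lowest located minimum.

Taking the shifts first, in electronic energy in the gas phase, the change from B3LYP-D3(BJ)/def2-SVP to M06-2X/6-31G(d)//B3LYP-D3(BJ)/def2-SVP raises the barrier, counted from the reactant at its lowest located minimum, by 7.9 kcal/mol. Next, in electronic energy in the gas phase, the change from B3LYP-D3(BJ)/def2-SVP to M06-2X/6-311+G(d,p)//B3LYP-D3(BJ)/def2-SVP raises the barrier, counted from the reactant at its lowest located minimum, by 6.9 kcal/mol. Last, in electronic energy in the gas phase, the change from B3LYP-D3(BJ)/def2-SVP to PBE0-D3(BJ)/def2-TZVP//B3LYP-D3(BJ)/def2-SVP moves the barrier, counted from the reactant at its lowest located minimum, by 1.0 kcal/mol: the two values count as about the same.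

Now the barriers themselves, in the same order of levels. Starting from the level of the geometry, the step has a barrier that comes to 16.3 kcal/mol above the reactant at its lowest located minimum, in electronic energy at B3LYP-D3(BJ)/def2-SVP in the gas phase. Next comes a barrier that comes to 24.2 kcal/mol above the reactant at its lowest located minimum, in electronic energy at M06-2X/6-31G(d)//B3LYP-D3(BJ)/def2-SVP in the gas phase. Then the step has a barrier that comes to 23.2 kcal/mol above the reactant at its lowest located minimum, in electronic energy at M06-2X/6-311+G(d,p)//B3LYP-D3(BJ)/def2-SVP in the gas phase. The fourth entry for my notes is a barrier that comes to 17.3 kcal/mol above the reactant at its lowest located minimum, in electronic energy at PBE0-D3(BJ)/def2-TZVP//B3LYP-D3(BJ)/def2-SVP in the gas phase.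

And the two ends of the step, `C=C(COC#N)C1OCCO1` and `C=C(CN=C=O)C1OCCO1`: where does one stand against the other at each level? The calculation opens with a reaction energy of -30.5 kcal/mol between the reactant and the product, each at its lowest located minimum, in electronic energy at B3LYP-D3(BJ)/def2-SVP in the gas phase. Next stands a reaction energy of -24.8 kcal/mol between the reactant and the product, each at its lowest located minimum, in electronic energy at M06-2X/6-31G(d)//B3LYP-D3(BJ)/def2-SVP in the gas phase. Then comes a reaction energy of -25.4 kcal/mol between the reactant and the product, each at its lowest located minimum, in electronic energy at M06-2X/6-311+G(d,p)//B3LYP-D3(BJ)/def2-SVP in the gas phase. The closing entry is a reaction energy of -30.2 kcal/mol between the reactant and the product, each at its lowest located minimum, in electronic energy at PBE0-D3(BJ)/def2-TZVP//B3LYP-D3(BJ)/def2-SVP in the gas phase.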